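Which bonds change in `C/[N+:7]([O-:1])=[CH:9]/C#N.C[C:4](C)=[N:6]C1CC1>>C[N:7]1[O:1][N:6](C2CC2)[C:4](C)(C)[C@@H:9]1C#N`, and how high is the barrier of this step?

The step drawn here, read from left to right, is a 1,3-dipolar cycloaddition of a nitrone to an imine. This way round is one of two ways in which these two partners could add; calculation alone does not settle which way such partners take in an experiment.

C9-C4 and O1-N6 are the two bonds to be made. What is given up is one bond of each of two double bonds: C9-N7 drops to a single bond, and C4-N6 drops to a single bond. In the nitrone, N7 carries a formal positive charge and a methyl group, and O1 carries a formal negative charge. C9, doubly bonded to N7, carries one hydrogen and a cyano group. In the imine, C4 carries two methyl groups, and N6, doubly bonded to C4, carries a cyclopropyl group. The new C9-C4 bond joins the carbon with the cyano group to the carbon with the two methyl groups, and the new O1-N6 bond joins the oxygen of the nitrone to the nitrogen of the imine. The product is a saturated five-membered ring with no formal charges: O1 is bonded to two nitrogens, C4 has no hydrogen, and C9 is a stereocentre.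

Harmonic frequencies, geometries and energies all come from B3LYP-D3(BJ)/def2-SVP; ideal gases, 1 atm each, 298.15 K; both barriers are heights above the separated molecules; throughout this class two molecules meet at the saddle point. To reach a free energy of activation the electronic barrier is corrected for zero-point energy, for thermal enthalpy and, through minus the temperature times its change, for entropy. In electronic energy the barrier is 23.8 kcal/mol, in free energy 39.1 kcal/mol: this step's correction comes to +15.3 kcal/mol. Two molecules become one unit at the saddle point, so free motion turns into vibration: the entropy term alone comes to +14.9 kcal/mol. Counted over 65 of the class's steps, the correction has a median of +15.0 kcal/mol; the middle four fifths reach from +14.4 kcal/mol to +15.8 kcal/mol; the step told here lies inside that range. On a further step of the class add 15.0 kcal/mol to the electronic barrier and keep a margin of 0.8 kcal/mol: that held in at least four of five counted steps. On this step the rule predicts 38.8 kcal/mol, the calculation finds 39.1 kcal/mol, 0.3 kcal/mol away, inside the margin.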